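The question: in `C[N-:2][N+:5]#[C:3]C(F)(F)F.O=C[CH:4]=[CH2:6]>>C[N:2]1[N:5]=[C:3](C(F)(F)F)[CH2:6][C@@H:4]1C=O`, which bonds are made and changed, and how high is the barrier of this step?

Two bonds have to be made, C3-C6 and N2-C4, and no bond is broken outright. C3-N5 is drawn as a triple bond on the left and as a double bond on the right, and C6-C4 drops to a single bond. The reacting part of `C[N-:2][N+:5]#[C:3]C(F)(F)F` is a chain of three atoms, N2, N5 and C3, with a methyl group on N2 and a trifluoromethyl group on C3. N2 bears the formal negative charge and N5 the formal positive charge. The other molecule, `O=C[CH:4]=[CH2:6]`, offers the carbon-carbon double bond C6-C4: C4 carries the formyl group and C6 is a methylene end. The two ends of the chain are N2 and C3, and the two ends of the double bond are C4 and C6, so each end of the chain has one end of the double bond to meet. The drawn product pairs them in one way: C3 bonds to the methylene end C6, and N2 bonds to C4, the carbon with the formyl group. Walking round `C[N:2]1[N:5]=[C:3](C(F)(F)F)[CH2:6][C@@H:4]1C=O` gives N2, N5, C3, C6, C4 and back to N2, a ring of five atoms. In this ring N5 and C3 share the double bond. N2 keeps its methyl group, C3 its trifluoromethyl group and C4 its formyl group, whose carbon-oxygen double bond stays as drawn. C6 is now a ring methylene, and C4 has become a stereocentre. No atom is lost and no hydrogen moves, and the formal charges on N2 and N5 are absent from the product as drawn. C3-C6 and N2-C4 form in the same step.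

Each number in a solvent rests on single points at the gas-phase geometries, in electronic energy at B3LYP-D3(BJ)/def2-SVP, and is set against the gas phase; the barrier is counted from the complex of the two partners; up to 0.5 kcal/mol counts as about the same. At the saddle point the reacting atoms form a ring of five atoms, and the formyl group is s-trans to the reacting double bond C6-C4. The calculation gives this ring closure a barrier of 4.3 kcal/mol in the gas phase. Acetonitrile lowers the barrier by 0.5 kcal/mol in the conductor-like model and lowers it by 0.2 kcal/mol in SMD: both count as about the same as in the gas phase. Toluene lowers the barrier by 0.2 kcal/mol in the conductor-like model and leaves it unchanged to the tenth of a kcal/mol in SMD: both count as about the same as in the gas phase. In the conductor-like model the barrier comes out about the same in acetonitrile and in toluene: 0.3 kcal/mol apart. Charges are IAO charges. The labelled atoms are N2, N5 and C3 of the three-atom chain and C4 and C6 of the carbon-carbon double bond; at them C3-C6 and N2-C4 form, C3-N5 goes from a triple bond as drawn to a double bond, and C6-C4 drops to a single bond. Signs aside, the labelled atoms bear 0.14 e less charge at the transition state than at the reactant end of the path. Take 100 steps computed alike whose labelled atoms bear over 0.10 e less charge, signs aside, at the transition state: acetonitrile in the conductor-like model lowers the barrier in 31 of them, leaves it about the same in 37 and raises it in 32; this step is among the 37 with about the same barrier; in SMD acetonitrile leaves this step's barrier about the same.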